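`[CH3:7][OH:9].CC(C)OC[CH:2]=[O:6]>>[CH2:7]=[O:9].CC(C)OC[CH2:2][OH:6]`

`[CH3:7][OH:9].c1cc(C[CH:2]=[O:6])ccn1>>[CH2:7]=[O:9].c1cc(C[CH2:2][OH:6])ccn1`

Each of the two reactions drawn here, read from left to right, is an uncatalysed transfer of two hydrogens from an alcohol to a carbonyl group.

The single change between the two structures is the group on the methylene carbon of the aldehyde: the isopropoxy member carries an isopropoxy group there, joined through its ether oxygen, and the 4-pyridyl member carries a pyridine ring, joined through the ring carbon para to the nitrogen. In both members the alcohol is methanol, with C7 bearing three hydrogens, H7 among them, and O9 bearing H9. The carbonyl partner is an aldehyde, with C2 doubly bonded to O6. H7-C2 forms and H9-O6 forms, while H7-C7 breaks and O9-H9 breaks. C7-O9 rises to a double bond and C2-O6 drops to a single bond. The methylene carbon that bears the changed group is bonded to C2 and keeps all its bonds. The group stands on the atom next to C2, and none of its own bonds changes. The products are formaldehyde, from methanol, and a primary alcohol in which C2 carries the former H7 and O6 carries the former H9. The isopropoxy member's alcohol keeps the ether oxygen, and the 4-pyridyl member's alcohol keeps the pyridine ring.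

At 1.0 kcal/mol or less a gap counts as too close to call; no structure is optimised anew for the other kind of energy: geometries and harmonic frequencies are those of B3LYP-D3(BJ)/def2-SVP; the barriers are given at B3LYP-D3(BJ)/def2-SVP, in the gas phase, all of them; both members' barriers are counted from the separated molecules; the free energies are for 298.15 K, each molecule taken as an ideal gas at 1 atm; at the saddle point the two molecules move as one: of two molecules' translation and rotation only one molecule's is left, and the free energy counts that loss where the electronic energy does not.

In electronic energy one finds a barrier of 19.5 kcal/mol for the isopropoxy member and of 20.9 kcal/mol for the 4-pyridyl member: the two lie 1.4 kcal/mol apart, and the isopropoxy member has the lower barrier.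

In free energy the barrier is 28.6 kcal/mol for the isopropoxy member and 30.8 kcal/mol for the 4-pyridyl member; the isopropoxy member's is the lower by 2.2 kcal/mol.

The isopropoxy member's barrier moves by +9.1 kcal/mol from electronic energy to free energy, the 4-pyridyl member's by +9.9 kcal/mol; with its sign, as the 4-pyridyl member's barrier less the isopropoxy member's, the gap reads +1.4 kcal/mol and then +2.2 kcal/mol: a move of 0.8 kcal/mol.

Among 250 counted pairs that 226 reactions of the class form, a barrier's move has a median size of 9.8 kcal/mol, a gap's move one of 0.5 kcal/mol, and eight of ten gaps move by no more than 0.9 kcal/mol; where the gap is called in electronic energy, in 136 pairs, the order holds in free energy in 110, turns in none and is too close to call in 26; this pair is one of those counted.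

With a further pair of the class in view, the gap in free energy is estimated as the gap in electronic energy, plus or minus 0.9 kcal/mol in eight cases of ten; a single barrier is another matter: its median move, 9.8 kcal/mol, is at least twice the gap's, 0.5 kcal/mol; the 0.9 kcal/mol comes from the spread of the gaps' moves and says nothing of the error of the harmonic treatment.

This pair's gap moves by 0.8 kcal/mol, within the allowance of 0.9 kcal/mol; the order of the two holds, with the isopropoxy member the lower in electronic energy as in free energy.

How often such an estimate holds was counted on some computed cases of the class; for further cases it may hold less often.

On the same geometries the more reliable ωB97M-V/def2-TZVP gives electronic barriers of 28.4 kcal/mol for the isopropoxy member and 29.6 kcal/mol for the 4-pyridyl member.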